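Student: When the vinyl group moves from one allene carbon to its neighbour in this amino allene, what happens along the way, and how high is the climb?

Let us begin with what the drawing shows. The reactant is `C=[C:6]=[C:8]([CH:3]=C)[NH2:7]`. C8 is an end carbon of the allene unit and carries two groups: the amino nitrogen N7 and the vinyl group, which is attached through C3. C6 is the central carbon of the allene, joined by double bonds to C8 on one side and to a methylene end on the other. In the product, `C=[C:6]([C-:8]=[NH2+:7])[CH:3]=C`, the vinyl group sits on C6. That means C3-C6 forms and C8-C3 breaks. C8 is left with two neighbours, C6 and N7, and it is drawn with a negative formal charge next to a positively charged nitrogen. In the drawing C8-C6 drops to a single bond and C8-N7 rises to a double bond. At the transition state C3, C6 and C8 make up a ring of three atoms, and N7 stands outside it.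

What would one expect from the structures alone? The forecaster reasoned that the product has a formally divalent carbon and should therefore lie well above the closed-shell allene. It reasoned that the barrier would have to exceed this cost, and, mistakenly, that a carbon group sliding over the allene should find no other orbital to assist it; in fact the vinyl group's own π bond and the lone pair on N7 are both available to help. The forecaster pictured a bridged arrangement with C3 roughly equidistant from C6 and C8, so that the two bonds would change in concert. The forecaster argued that such an energy-demanding reaction should have a saddle point resembling the product, so it expected a late one. It thought that no intermediate well would interrupt the way, so that the path should run in a single stage.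

Now to the calculation, with two conventions stated beforehand. On energies, what follows is electronic energy at B3LYP-D3(BJ)/def2-SVP in the gas phase wherever nothing else is named, with each barrier counted from the minimum at the reactant end of the path. On bonding, the bond orders are of Wiberg's kind, in the IAO basis.

Follow the path from the reactant end and watch the migrating carbon C3 between its two partners. In the opening part of the stretch, at 25% of the stretch of the path in which the bonds change the electronic energy at B3LYP-D3(BJ)/def2-SVP in the gas phase is 42.3 kcal/mol above the minimum at the reactant end of the path, with C3-C6 at 1.90 Å (bond order 0.29), C8-C3 at 1.54 Å (0.88). Keep your eye on the same two distances and go on to the middle of the stretch, where at 50% of that stretch the energy is 47.7 kcal/mol, with C3-C6 at 1.58 Å (bond order 0.79), C8-C3 at 1.78 Å (0.46).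

Between these two points lies the summit. The calculation finds a barrier in electronic energy above the minimum at the reactant end of the path at B3LYP-D3(BJ)/def2-SVP in the gas phase that comes to 50.8 kcal/mol. A single-point energy on the same geometries yields a barrier in electronic energy above the minimum at the reactant end of the path at ωB97M-V/def2-TZVP//B3LYP-D3(BJ)/def2-SVP in the gas phase that comes to 53.7 kcal/mol. Concerning the height, the blind forecast of 55.0 kcal/mol for the barrier in electronic energy above the minimum at the reactant end of the path at B3LYP-D3(BJ)/def2-SVP in the gas phase came out 4.2 kcal/mol too high.

Where does the summit stand among the bond changes? The blind forecast that the transition state would be late does not hold: judged by how far the bond changes have come, the transition state is central.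

As for the sequence of the two bonds, the forecast that the two bonds would change together along the path is one that the numbers lean against: they put the forming of C3-C6 ahead of the breaking of C8-C3, though not by enough on every measure for a firm call.

That leaves the number of stages: the forecast that the path would run in one stage holds: the path runs in one stage.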